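Question: what does the step `C[C:5]1=[CH:2][C@H:7](Oc2ccccc2)[O:9]1>>C[C:5](/[CH:2]=[CH:7]/Oc1ccccc1)=[O:9]` change in its structures, bond by bond?

A phenoxy group sits on C7 and a methyl group sits on C5, and these two carbons flank the ring oxygen O9. The step drawn here, read from left to right, is a four-electron ring opening of a 2H-oxete. The reactant is a four-membered ring of three carbons and one oxygen, with one carbon-carbon double bond inside the ring. The product is an open-chain methyl ketone with a phenoxy group on the end carbon of its carbon-carbon double bond. O9-C7 breaks, and the ring opens. No bond forms between a new pair of atoms. O9-C5 rises to a double bond, the carbonyl group of the ketone. C5-C2 drops to a single bond, and C2-C7 rises to a double bond. With two oxygens on it, C7 is an acetal carbon in the reactant; in the product it carries the phenoxy oxygen alone and is the oxygen-bearing end of an enol ether. C7 is the one stereocentre drawn in the reactant, and the product has none. The C2-C7 double bond of the product is drawn trans, with C5 and the phenoxy oxygen on opposite sides.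

A reaction energy here is the product side's energy less the reactant side's, taken between the reactant and the product, each at its lowest located minimum; everything here is at B3LYP-D3(BJ)/def2-SVP in the gas phase, the geometries and harmonic frequencies too; throughout this class one molecule becomes another; free energies are for ideal gases at 298.15 K, each species at 1 atm. The electronic reaction energy of this step, -27.8 kcal/mol, becomes -29.5 kcal/mol in free energy: the correction amounts to -1.7 kcal/mol. By itself the entropy term is -1.7 kcal/mol: no molecule is gained or lost, so little free motion is traded for vibration or back. Class aside, over 14,077 computed steps in which one molecule becomes another, none larger than 26 non-hydrogen atoms, the middle one of the corrections is 0.0 kcal/mol; four in five stay between -1.7 kcal/mol and +2.8 kcal/mol; a step of an unknown class can go by its electronic reaction energy alone, give or take 2.8 kcal/mol. Counting this class alone, 319 steps give a median correction of -1.3 kcal/mol, four in five between -2.0 kcal/mol and -0.7 kcal/mol; this step lies inside that range. Knowing the class sharpens the estimate: take 1.3 kcal/mol off the electronic reaction energy of a further step to reach the one in free energy, margin 0.7 kcal/mol, that range's farthest reach from its median; the two margins come from how far the corrections scatter; the error of the level itself is in neither. Here the rule by the count of molecules leaves -27.8 kcal/mol as it stands, and the calculation gives -29.5 kcal/mol: a gap of 1.7 kcal/mol, inside that rule's margin of 2.8 kcal/mol. By the class's median, -27.8 kcal/mol less 1.3 kcal/mol, the estimate for this step is -29.1 kcal/mol: a gap of 0.4 kcal/mol to the computed -29.5 kcal/mol, inside the class's margin of 0.7 kcal/mol; here the class's rule comes nearer.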